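What the forecaster could see was the drawing of the reaction, the bonds that change, the level, the medium and what was asked. What it could not see was any number from the calculation. I start from the same drawing: `F[C:2]([CH:5]=[CH2:4])=[CH2:1].C/[N:6]=[CH:7]/C1CC1>>C[N:6]1[CH2:1][C:2](F)=[CH:5][CH2:4][C@H:7]1C1CC1`. The step drawn here, read from left to right, is a hetero-Diels-Alder reaction of a diene with a heterodienophile. Partner A is `[CH2:4]=[CH:5][C:2](=[CH2:1])F`, which bears C1, C2, C4 and C5, and partner B is `C/[N:6]=[CH:7]/C1CC1`, which bears N6 and C7.

In partner A the fluorine sits on C2, and C1 and C4 are the two ends of the four-carbon chain. In partner B a methyl group sits on N6 and a cyclopropyl group sits on C7, the carbon of the carbon-nitrogen double bond. Read across the arrow, C1-N6 and C4-C7 are the two new bonds, and they close a six-membered ring that holds N6, C1, C2, C5, C4 and C7. In the drawn product C5-C2 rises to a double bond, while C4-C5, C2-C1 and C7-N6 each drop to a single bond. The fluorine stays on C2 and the cyclopropyl group stays on C7.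

The forecaster began with the height of the barrier. It reasoned that an unprotonated, uncoordinated nitrogen would leave partner B only mildly electrophilic. It thought the fluorine on C2 would slightly reduce what the diene could donate, with only weak compensation from its lone pairs. It reasoned that the methyl on N6 and the cyclopropyl on C7 would add cost and bring no electronic help. The forecaster concluded that these points would push the barrier up.

The forecaster then turned to the two new bonds and expected them to be unequal. It reasoned that the more nucleophilic diene end would attack the electrophilic imine carbon. It expected C4-C7 to be further advanced and the shorter bond for that reason, though it was probably mistaken to take C4 for the more nucleophilic end, since donation from the fluorine's lone pairs favours C1. It thought C1-N6 would lag and stay longer because the nitrogen lone pair and the fluorine-bearing neighbour C2 would make that bond less eager. The forecaster reasoned that both distances would lie between product values and van der Waals contact. It concluded that the transition state would be central along the path.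

Now to the calculation, and to the height of the climb. Energies are given in electronic energy at ωB97M-V/def2-TZVP//B3LYP-D3(BJ)/def2-SVP in the gas phase and a barrier is counted from the separated molecules, unless something else is named. Level after level on the same structures (the saddle point and the minima on both sides, from B3LYP-D3(BJ)/def2-SVP), the barrier in electronic energy above the separated molecules in the gas phase reads 21.1 kcal/mol at B3LYP-D3(BJ)/def2-SVP, 31.6 kcal/mol at B3LYP/6-31G(d), 24.2 kcal/mol at M06-2X/6-31G(d), 26.6 kcal/mol at M06-2X/def2-TZVP and 27.9 kcal/mol at ωB97M-V/def2-TZVP. The blind forecast of 28.0 kcal/mol for the barrier in electronic energy above the separated molecules at ωB97M-V/def2-TZVP//B3LYP-D3(BJ)/def2-SVP in the gas phase lies 0.1 kcal/mol over the calculated value and counts as a hit.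

The height of the climb is one matter, and where the energy goes is another. Bending the two molecules into shape is the cost to look at here. The electronic distortion energy of partner A at B3LYP-D3(BJ)/def2-SVP in the gas phase, 22.6 kcal/mol, is larger than that of partner B, 5.9 kcal/mol. Against that cost stands an electronic interaction energy of -7.3 kcal/mol between the two distorted partners at the transition state at B3LYP-D3(BJ)/def2-SVP in the gas phase. Once the ring has closed, the calculation arrives at a -32.1 kcal/mol reaction energy at ωB97M-V/def2-TZVP//B3LYP-D3(BJ)/def2-SVP in the gas phase, in electronic energy, between the separate, relaxed molecules of the two sides.

Next comes the geometry at the top of the climb, one new bond at a time. Take the new carbon-carbon bond: the optimised structure has a C4-C7 distance of 2.59 Å at the transition state. The forecast of 2.15 Å for C4-C7 is 0.44 Å shorter than the calculated value. Now the new carbon-nitrogen bond: the same structure has a C1-N6 distance of 1.83 Å. The forecast of 2.35 Å for C1-N6 is 0.52 Å longer than the calculated value. For scale, the finished ring has a C4-C7 distance of 1.55 Å at the product end of the path and a C1-N6 distance of 1.46 Å.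

How far has each bond come at the top? By bond order is meant the Wiberg bond order in the IAO basis, by charge the IAO charge, at B3LYP-D3(BJ)/def2-SVP. The bond order of C1-N6 at the transition state, 0.56, is larger than that of C4-C7, 0.24. On the diene carbons the structure has C5-C2 with a bond order of 1.33 at the transition state, C4-C5 with a bond order of 1.59 and C2-C1 with a bond order of 1.31. The carbon-nitrogen link of partner B has C7-N6 with a bond order of 1.53. In terms of progress, C4-C7 has covered 24% of the way to its product bond order, and C1-N6 has covered 55% of the way to its product bond order. The forecast that C4-C7 would be shorter and further advanced than C1-N6 does not hold. On average the two forming bonds stand at 39% of their change in bond order. The path runs in one stage. Along the path C1-N6 changes before C4-C7. The blind forecast that the transition state would be central does not hold: the saddle point is early.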